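`CCC(=O)[C@H:8]1[CH2:4][C:3](C(F)(F)F)=[N:7]1>>CCC(=O)/[CH:8]=[N:7]/[C:3](C(F)(F)F)=[CH2:4]`

`CO[C@H:8]1[CH2:4][C:3](C(F)(F)F)=[N:7]1>>CO/[CH:8]=[N:7]/[C:3](C(F)(F)F)=[CH2:4]`

One class holds both reactions shown: taken from left to right as drawn, either one is a four-electron ring opening of a 1-azetine.

Both members start from the same four-membered ring and carry a trifluoromethyl group on it. On the left-hand side of each, that group stands on C3, which has a double bond to N7; C4 is the ring methylene, and C8 links C4 to N7. On the right-hand side of each stands an open chain, with C4 as its methylene end, then C3, N7 and C8 in a row. The bond changes are shared by the two members. C4-C8 breaks, which opens the ring. C4-C3 rises to a double bond. N7-C8 rises to a double bond. C3-N7 drops to a single bond. One group is changed from one member to the other, and it stands on C8. The propanoyl member has a propanoyl group there, attached by its carbonyl carbon. The methoxy member has a methoxy group there, attached by its oxygen. On the left-hand side this group is on the ring carbon whose bond to C4 breaks; on the right-hand side it is on the same carbon, now the chain end, double-bonded to N7.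

The reaction energies compared come from the single level B3LYP-D3(BJ)/def2-SVP, for the gas phase; a difference of 1.0 kcal/mol or less is too close to call; above that, the lower reaction energy is the more negative or less positive one; neither kind of energy has structures of its own: structures and harmonic frequencies are those of B3LYP-D3(BJ)/def2-SVP; for both members the reaction energy is taken between the reactant and the product, each at its lowest located minimum, right-hand side less left-hand side; the zero-point-corrected energy of a molecule is its electronic energy together with what its harmonic vibrations hold at absolute zero.

Taken in electronic energy, the reaction energy is -10.0 kcal/mol in the propanoyl member's case and -21.1 kcal/mol in the methoxy member's; the two differ by 11.1 kcal/mol, with the methoxy member the lower.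

In the zero-point-corrected energy the reaction energy of the propanoyl member is -10.7 kcal/mol and that of the methoxy member -21.4 kcal/mol; the difference comes to 10.7 kcal/mol, and the lower value belongs to the methoxy member.

Subtracting the propanoyl member's reaction energy from the methoxy member's gives the energy of a formal exchange: the methoxy member's reaction forwards, the propanoyl member's backwards.

The shifts from electronic energy to the zero-point-corrected energy are -0.7 kcal/mol (the propanoyl member) and -0.3 kcal/mol (the methoxy member); the difference was -11.1 kcal/mol and becomes -10.7 kcal/mol: a change of 0.4 kcal/mol.

Within the class (313 counted pairs from 264 reactions), a reaction energy shifts by 0.9 kcal/mol in the median, a difference by 0.2 kcal/mol (sizes only); eight in ten differences change by 0.3 kcal/mol at most; ranking is possible in electronic energy for 232 pairs: in the zero-point-corrected energy the ranking comes out the same in 228, opposite in none, too close to call in 4; this pair is part of that count.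

For a pair of the class that was not counted, the difference in electronic energy serves as the estimate in the zero-point-corrected energy, to within 0.3 kcal/mol eight times out of ten; of the 232 ranked pairs the ranking survives in 228; the 0.2 kcal/mol of a difference compares with 0.9 kcal/mol for a reaction energy on its own: at least double; the 0.3 kcal/mol reflects how the differences scatter, not how accurate the harmonic treatment is.

This pair: a change of 0.4 kcal/mol in the difference, outside the 0.3 kcal/mol that covers eight pairs in ten; and the methoxy member keeps the lower reaction energy from electronic energy to the zero-point-corrected energy.

How often such an estimate holds was counted on some computed cases of the class; for further cases it may hold less often.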